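Every bond stays in place. Every ring stays whole, and start and end are drawn alike. `CC(C)(C)[C@H]1[C@@H]([C@H:7](c2ccccc2)[N:3]([C@@H:2]1[C:4](=O)O)[C:8](=[O:1])[C@@H:5]1OCCC[CH2:6]1)OCc1cc(C(F)(F)F)cnc1OC` I look for the moving part and find C8-N3. C8 carries O1 and C5, and C5 belongs to a tetrahydropyran ring. N3 sits in a pyrrolidine ring, flanked by C2 with its acid and by C7 with its phenyl. The step is a turn about the carbon-nitrogen bond in a tertiary amide. I note where the figures come from. A neural network potential named OrbMol v2 provided both geometries and energies.

The forecaster saw the drawing, the kind of step and a note on the starting form, and no number. It reasoned that turning the axis broke the overlap between the nitrogen lone pair and the carbonyl, a cost it took from ordinary tertiary amides. It judged the form at the outset strained by the groups on both flanks of the nitrogen and by the tetrahydropyran ring on C5, and it thought that twisting relieved part of that strain and trimmed the barrier. Against this it set a hydrogen bond from the acid on C2 to O1, which held the start in a deep well and weakened at the top, where O1 became a poorer acceptor, and it took these effects to offset each other largely. At the finish it placed C7 with its phenyl facing O1 and the acid facing the tetrahydropyran ring, with that ring's oxygen as a weaker replacement acceptor and the crowding about equal to that of the outset, and it judged the end modestly higher. At the top it pictured a pyramidal nitrogen and C8-N3 stretched almost to a single bond.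

Now the calculation. I follow O1 first. The side of O1 is held by C2 at the outset and by C7 at the finish. The torsion O1-C8-N3-C2 passes from about 5° through 84° at the top to about 175°. At the outset the torsion O1-C8-N3-C7 is about 180°, at the top -60°, at the finish about -5°. At the top C2 and C7 straddle the carbonyl plane and lean toward O1. Next I check the axis. At the top C8-N3 reads 1.44 Å; it is 1.36 Å at the outset and 1.36 Å at the finish. The guess for the axis at the saddle point, 1.45 Å, ended up 0.01 Å too long. I turn to the nitrogen. The sum of the three bond angles at N3 is 360° at the outset, about 350° at the top and 360° at the finish. Just one of the two paths over the top was followed. C8-C5 comes to 1.53 Å at the top, against 1.53 Å at the outset and 1.54 Å at the finish. The axis has company. A turn about C2-C4 comes with the motion. The group joined through C8-C5 turns as well. At the outset the torsion angle N3-C8-C5-C6 is about 85°, at the top 59°, at the finish about 170°.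

Then the energies. OrbMol v2 mimics ωB97M-V/def2-TZVPD. I keep one convention throughout. The measure is gas-phase electronic energy, from the starting minimum, except where stated. I read off an 18.8 kcal/mol barrier in electronic energy. The barrier is that of a single initial conformer. On the barrier in electronic energy the forecaster gave 17.0 kcal/mol, which is 1.8 kcal/mol too low. I log 19.2 kcal/mol as the free energy of activation at 298 K and one atmosphere (Grimme's treatment of low modes). I add a return barrier of 22.7 kcal/mol in electronic energy. Counted from the start, the final form is 3.9 kcal/mol lower in electronic energy. In free energy at 298 K the end lies at -2.9 kcal/mol against the start. The guess of 3.0 kcal/mol for the end minus the start in electronic energy turned out 6.9 kcal/mol too high.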